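In `CC(=O)[C:7]#[N+:6][O-:3].COC[C:4]#[CH:2]>>COC[c:4]1[c:7](C(C)=O)[n:6][o:3][cH:2]1`, an acetyl group sits on C7, with its carbonyl carbon bonded directly to that atom, and a methoxymethyl group sits on C4, with its methylene carbon between C4 and the ether oxygen. C2 bears one hydrogen atom. The first reactant is a neutral molecule with separated formal charges: C7 is triple-bonded to N6, N6 carries the positive charge, and O3, singly bonded to N6, carries the negative charge. C7 and O3 are the two ends of this three-atom unit. The second reactant is a small ether with a carbon-carbon triple bond at the end of its chain, between C4 and the terminal carbon C2. The two molecules join end to end: C7-C4 forms between the acetyl-bearing carbon and the carbon with the methoxymethyl group, and O3-C2 forms between the oxygen and the terminal carbon. C7-N6 drops to a double bond, and C4-C2 drops to a double bond. The product has a new five-membered ring, with O3 now on C2 next to its hydrogen and C7 now on C4 next to the methoxymethyl group.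

For this reaction's class there is a card (a summary in numbers, counted over reactions of one class), made from 47 reactions that we computed ourselves; as drawn, each is a 1,3-dipolar cycloaddition of a nitrile oxide to an alkyne; they all pair a nitrile oxide with a terminal alkyne; the card takes, of each reaction, the path that bonds the substituted carbon of the alkyne to the carbon end of the dipole. At ωB97M-V/def2-TZVP//B3LYP-D3(BJ)/def2-SVP in the gas phase, all energies are electronic; a barrier counts from the separated molecules. The barriers on the card centre on a median of 14.2 kcal/mol and, for eight of ten, stay between 10.7 kcal/mol and 16.7 kcal/mol. With each member left out in turn, the median of the others misses its barrier by 1.9 kcal/mol on the mean and comes within two kcal/mol for 66% of them. Made without this reaction, the estimate is 14.4 kcal/mol. This reaction's calculated barrier is 11.9 kcal/mol. The range of eight in ten of the card's barriers has this one inside it. The estimate stands 2.5 kcal/mol too high, which is larger than the 1.9 kcal/mol that the card errs by on the mean. At the saddle point, C7-C4 spans 2.20 Å to 2.29 Å over the card's middle eight tenths, is estimated at 2.25 Å and calculated at 2.21 Å; O3-C2 spans 2.26 Å to 2.39 Å over the card's middle eight tenths, is estimated at 2.32 Å and calculated at 2.38 Å.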